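Let us put the step on the board, `C=C[C:1]#[N+:4][O-:9].FC(F)(F)Oc1ccc([C:6]#[N:2])cc1>>C=C[c:1]1[n:4][o:9][c:6](-c2ccc(OC(F)(F)F)cc2)[n:2]1`, and read the bonds off it: C1-N2 and O9-C6 have to form, while C1-N4 and N2-C6, both drawn as triple bonds, end up inside the new ring. As drawn, from left to right, this step is a 1,3-dipolar cycloaddition of a nitrile oxide to a nitrile. Partner A is `C=C[C:1]#[N+:4][O-:9]`, which bears C1, N4 and O9, and partner B is `[N:2]#[C:6]c1ccc(OC(F)(F)F)cc1`, which bears N2 and C6.

Now we look at what sits on the reacting atoms. C1 carries the vinyl group. C6 is the nitrile carbon, and its benzene ring has the trifluoromethoxy group para to it. The five atoms C1, N2, C6, O9 and N4 are linked in a ring in the product.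

That leaves us with several open questions on the board. How far apart are the new partners at the saddle point, and how far has each bond come? Does one new bond get going sooner than the other? Which partner gives electrons to which? How high is the climb, and where does the step end?

We start with the geometry. The saddle point shows C1-N2 at 2.02 Å and O9-C6 at 2.29 Å at the transition state. In the finished ring we find C1-N2 measuring 1.38 Å at the product end of the path and O9-C6 measuring 1.35 Å.

Let us put numbers on the progress. By bond order is meant the Wiberg bond order in the IAO basis, by charge the IAO charge, at B3LYP-D3(BJ)/def2-SVP. The optimised structure has a C1-N2 bond order of 0.32 at the transition state and an O9-C6 bond order of 0.20. On average the two forming bonds stand at 22% of their change in bond order, and this is an early transition state. What about the bonds inside each partner? At the same point we read a C1-N4 bond order of 2.06 at the transition state, an N2-C6 bond order of 2.56 and an N4-O9 bond order of 1.35.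

As for the sequence, along the path C1-N2 changes before O9-C6. Along the path the bonds change in one stage, with a synchronicity of 0.80 at the transition state.

Next we turn to the electrons and compare the frontier orbitals of the two partners: the gap from the HOMO of partner B to the LUMO of partner A at B3LYP-D3(BJ)/def2-SVP, 5.9 eV, is larger than the gap from the HOMO of partner A to the LUMO of partner B at B3LYP-D3(BJ)/def2-SVP, 4.9 eV. In the calculation we see a net charge of -0.01 e on partner A at the transition state and a net charge of 0.01 e on partner B at the transition state.

Only now do we come to the energy. Energies are given in electronic energy at ωB97M-V/def2-TZVP//B3LYP-D3(BJ)/def2-SVP in the gas phase, unless something else is named, and a barrier is counted from the complex of the two partners. For the climb, the calculation gives a 19.2 kcal/mol barrier in electronic energy above the complex of the two partners at ωB97M-V/def2-TZVP//B3LYP-D3(BJ)/def2-SVP in the gas phase. The step ends with a reaction energy of -54.8 kcal/mol in electronic energy between the minima at the two ends of the path at ωB97M-V/def2-TZVP//B3LYP-D3(BJ)/def2-SVP in the gas phase.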